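`CN1[CH2:9][CH:2]=[CH:7][CH2:1]1`

Bonds to track: H9-H1, H9-C9 and C1-H1, in `CN1[CH2:9][CH:2]=[CH:7][CH2:1]1>>Cn1[cH:9][cH:2][cH:7][cH:1]1.[H][H]`. The step drawn here, read from left to right, is a loss of dihydrogen from a five-membered ring (a 1,4-elimination across the ring).

Left side, one molecule: `CN1[CH2:9][CH:2]=[CH:7][CH2:1]1`, a five-membered ring of one nitrogen and four carbons, with a methyl group on the nitrogen and a double bond between C2 and C7. Right side, two molecules: `Cn1[cH:9][cH:2][cH:7][cH:1]1`, a pyrrole with a methyl group on its nitrogen, and dihydrogen, `[H][H]`. H9-H1 is the new bond on the product side, and it makes up the dihydrogen. H9-C9 and C1-H1 are gone. C9 and C1 are the two ring carbons bonded to nitrogen. Each is a methylene carbon in the reactant, with two hydrogens, and each has one hydrogen in the pyrrole. Inside the ring, C9-C2 rises to a double bond, C7-C1 rises to a double bond, and C2-C7 drops to a single bond.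

Reaction energies are differences between the separate, relaxed molecules of the two sides; the two levels differ in how the energy is computed, not in the structures: the geometries are those of B3LYP-D3(BJ)/def2-SVP; the energies are electronic, in the gas phase. The reaction energy of this step is 2.0 kcal/mol at B3LYP/def2-SVP, 3.6 kcal/mol at B3LYP-D3(BJ)/def2-SVP; the shift is +1.6 kcal/mol. Within the class, over 210 counted steps, the shift has a median of +1.7 kcal/mol, eight of ten from +1.4 kcal/mol to +2.1 kcal/mol; this step is among those counted and lies inside that span. For a further step in this class, add 1.7 kcal/mol to its reaction energy at B3LYP/def2-SVP to estimate the one at B3LYP-D3(BJ)/def2-SVP; 0.4 kcal/mol is the margin (how far that span reaches from its median); such a margin covers the move from one level to the other and says nothing of the error left at the second. Worked on this step, 2.0 kcal/mol plus 1.7 kcal/mol makes 3.7 kcal/mol, against 3.6 kcal/mol at B3LYP-D3(BJ)/def2-SVP, a gap of 0.1 kcal/mol, inside the margin.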